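`Fc1ccc([C:9]#[N+:1][O-:8])cc1.C/[CH:6]=[CH:4]/C(F)(F)F`

How high is the barrier of this step, when one saddle point seems to carry several numbers?

Let us begin with what the drawing shows. C9 carries a fluorophenyl ring and is bonded to N1, and N1 is bonded to O8. In the other molecule C6 carries a methyl group, C4 carries a trifluoromethyl group, and the two share a double bond. The reaction as drawn is `Fc1ccc([C:9]#[N+:1][O-:8])cc1.C/[CH:6]=[CH:4]/C(F)(F)F>>C[C@@H:6]1[C:9](c2ccc(F)cc2)=[N:1][O:8][C@H:4]1C(F)(F)F`. As drawn, from left to right, this step is a 1,3-dipolar cycloaddition of a nitrile oxide to an alkene. Two bonds form, C9-C6 and O8-C4, while C9-N1 drops from a triple to a double bond and C6-C4 drops to a single bond. A ring of five atoms closes through C6, C9, N1, O8 and C4.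

Before any calculation, what might one say from these structures? The forecaster reasoned that the fluorophenyl group would stabilise the dipole in its ground state and raise the barrier slightly. The forecaster reasoned that the trifluoromethyl group would lower the alkene's orbital energies and help the dipole's highest occupied orbital interact. From the structures one would expect an internal and electron-poor alkene to be a moderate partner, with a barrier somewhat above that of a terminal alkene. The forecaster expected the trade of two pi bonds for two sigma bonds to make the step run downhill. It expected the adjacent methyl and trifluoromethyl groups in the product to temper that gain.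

Now for the numbers. A barrier means something once the kind of energy, the level, the medium and the zero are fixed. The setting, unless another is named: electronic energy, ωB97M-V/def2-TZVP//B3LYP-D3(BJ)/def2-SVP, the gas phase, with a barrier measured from the separated molecules. The calculation finds a barrier that comes to 14.8 kcal/mol above the separated molecules, in electronic energy at ωB97M-V/def2-TZVP//B3LYP-D3(BJ)/def2-SVP in the gas phase. For the barrier itself, the blind forecast of 13.5 kcal/mol for the barrier in electronic energy above the separated molecules at ωB97M-V/def2-TZVP//B3LYP-D3(BJ)/def2-SVP in the gas phase was 1.3 kcal/mol too low, which counts as a hit.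

Now keep the structures and vary the method: one set of structures, the saddle point and the minima on both sides as optimised at B3LYP-D3(BJ)/def2-SVP, gives a barrier in electronic energy above the separated molecules in the gas phase of 10.2 kcal/mol at B3LYP-D3(BJ)/def2-SVP, 13.7 kcal/mol at B3LYP-D3(BJ)/def2-TZVP, 10.5 kcal/mol at PBE0-D3(BJ)/def2-SVP, 15.5 kcal/mol at ωB97X-D/6-311+G(d,p) and 14.8 kcal/mol at ωB97M-V/def2-TZVP. One by one, going from B3LYP-D3(BJ)/def2-SVP to B3LYP-D3(BJ)/def2-TZVP//B3LYP-D3(BJ)/def2-SVP, in electronic energy in the gas phase, raises the barrier, counted from the separated molecules, by 3.5 kcal/mol. On the same footing, going from B3LYP-D3(BJ)/def2-SVP to PBE0-D3(BJ)/def2-SVP//B3LYP-D3(BJ)/def2-SVP, in electronic energy in the gas phase, moves the barrier, counted from the separated molecules, by 0.3 kcal/mol: the two values count as about the same. Finally, going from B3LYP-D3(BJ)/def2-SVP to ωB97X-D/6-311+G(d,p)//B3LYP-D3(BJ)/def2-SVP, in electronic energy in the gas phase, raises the barrier, counted from the separated molecules, by 5.3 kcal/mol.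

Then comes the medium, the last thing the calculation varies. Going from the gas phase to a conductor-like polarizable continuum model of acetonitrile at B3LYP-D3(BJ)/def2-SVP, in electronic energy, moves the barrier, counted from the separated molecules, by 1.0 kcal/mol: the two values count as about the same, and going from the gas phase to the SMD (solvation model based on density) continuum model of acetonitrile at B3LYP-D3(BJ)/def2-SVP, in electronic energy, moves the barrier, counted from the separated molecules, by 0.9 kcal/mol: the two values count as about the same. In turn, going from the gas phase to a conductor-like polarizable continuum model of toluene at B3LYP-D3(BJ)/def2-SVP, in electronic energy, moves the barrier, counted from the separated molecules, by 0.5 kcal/mol: the two values count as about the same, and going from the gas phase to the SMD (solvation model based on density) continuum model of toluene at B3LYP-D3(BJ)/def2-SVP, in electronic energy, raises the barrier, counted from the separated molecules, by 1.6 kcal/mol.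

Where does the step lead? The step ends with a reaction energy that comes to -33.6 kcal/mol between the minima at the two ends of the path, in electronic energy at B3LYP-D3(BJ)/def2-SVP in the gas phase. The path closes on a reaction energy that comes to -42.7 kcal/mol between the minima at the two ends of the path, in electronic energy at ωB97M-V/def2-TZVP//B3LYP-D3(BJ)/def2-SVP in the gas phase. The step also shows a reaction energy that comes to -48.9 kcal/mol between the separate, relaxed molecules of the two sides, in electronic energy at ωB97M-V/def2-TZVP//B3LYP-D3(BJ)/def2-SVP in the gas phase. The blind forecast of -43.0 kcal/mol for the reaction energy in electronic energy between the separate, relaxed molecules of the two sides at ωB97M-V/def2-TZVP//B3LYP-D3(BJ)/def2-SVP in the gas phase was 5.9 kcal/mol too high.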